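The path starts at the reactant end, before any bond has started to change, and the step as drawn is `CCOC(=O)[C:1]1=[C:8](C(=O)OC)[CH2:7][N:2]=[N:3][CH2:6]1>>CCOC(=O)[C:1]([C:8](C(=O)OC)=[CH2:7])=[CH2:6].[N:2]#[N:3]`. The step drawn here, read from left to right, is a retro-Diels-Alder loss of dinitrogen from a 3,6-dihydropyridazine to a diene.

At the reactant end the molecule is `CCOC(=O)[C:1]1=[C:8](C(=O)OC)[CH2:7][N:2]=[N:3][CH2:6]1`, a single ring of six members: four carbon atoms and two nitrogen atoms. Going round it from C1, a double bond joins C1 to C8, a single bond joins C8 to C7, and a single bond joins C7 to N2. A double bond then joins N2 to N3, a single bond joins N3 to C6, and a single bond joins C6 back to C1. C6 and C7 are methylene carbons, each bearing two hydrogen atoms and no further group. The two nitrogen atoms bear no substituent. C1 carries an ethyl ester group and C8 a methyl ester group, each attached through its carbonyl carbon. The two ester groups therefore stand on neighbouring ring carbons, and each of these carbons has one methylene carbon as its ring neighbour. Each methylene carbon in turn is bonded to one nitrogen atom.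

Two bonds break in this step, C7-N2 and C6-N3. The other changes are changes of order between atoms already bonded to each other. C7-C8 rises to a double bond, and C1-C6 rises to a double bond. C8-C1 drops to a single bond. N3-N2 rises to a triple bond. One molecule thus gives two. The carbon skeleton leaves as the open-chain diene `[CH2:7]=[C:8]([C:1](=[CH2:6])C(=O)OCC)C(=O)OC`, in which C6 and C7 are the two methylene ends and C1 and C8 still carry their ester groups. The two nitrogen atoms leave as dinitrogen, `N#N`. The drawn structures name the bonds that change, and they leave open how far each has come at any given point. The path runs from the saddle point down to this ring at one end and to the diene and dinitrogen at the other.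

At B3LYP-D3(BJ)/def2-SVP in the gas phase: electronic energies, counted from the minimum at the reactant end of the path; a bond's progress is the share made of its change in Wiberg bond order between the path's two ends. 10.0 kcal/mol is the barrier, -33.3 kcal/mol the reaction energy. The saddle point has C7-N2 at 1.86 Å (bond order 0.56) and C6-N3 at 1.82 Å (bond order 0.58). On the mean the two breaking bonds have come 40% of their way at the saddle point; the 274 steps of its class computed alike show a median of 38%, eight of ten between 35% and 41%: this step lies at the upper edge of that span, within a point of its end. Up to a reaction energy of -31.5 kcal/mol, their median, these steps make up the more downhill half, with saddle points at a median of 38%; the other half at 39%: within a point of each other: in this class the two halves do not part; this step is of the more downhill half. Over 87 classes computed alike the classes' saddle points lie at a median of 27% in the most downhill third of the classes, by their median reaction energies (-107.9 kcal/mol to -31.5 kcal/mol), of 39% in the middle third and of 51% in the third at the uphill end (-9.5 kcal/mol to +39.7 kcal/mol); this step's class, at -31.5 kcal/mol, stands in the first third; for related steps textbooks know this direction, the more downhill the earlier the saddle point, as the Hammond postulate. On a next step of this step's class allow for 3 points to either side of the class's median: eight of ten or more of its steps lie within that. With the geometries unchanged, a better level, ωB97M-V/def2-TZVP, gives this step a reaction energy of -39.0 kcal/mol. At ωB97M-V/def2-TZVP the median reaction energy for this step's class would be about -36 kcal/mol in place of -31.5 kcal/mol.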